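I start with the drawing: `C/[CH:8]=[CH:1]/[CH2:7][O:6]/[CH:2]=[CH:5]/c1cc(F)cc(F)c1`. C8 carries a methyl group. C5 carries a difluorophenyl ring, with a fluorine at each of two meta positions. O6 sits between C7 and C2. C7 is a methylene group joined to C1, and C1 is double-bonded to C8. C2 is double-bonded to C5. So each double bond lies on one side of the oxygen, and the two substituted carbons, C5 and C8, stand at the outer ends of the chain.

I write out the change: `C/[CH:8]=[CH:1]/[CH2:7][O:6]/[CH:2]=[CH:5]/c1cc(F)cc(F)c1>>C[C@H:8]([CH:1]=[CH2:7])[C@@H:5](c1cc(F)cc(F)c1)[CH:2]=[O:6]`. C5-C8 forms. O6-C7 breaks. C2-O6 rises to a double bond, and so does C7-C1. C5-C2 drops to a single bond, and so does C1-C8. I walk round the ring of the transition state: C8, C1, C7, O6, C2, C5. That makes six atoms.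

Where is the fork? The bonds are the same on both paths, and the paths go by two names, boat and chair. Those names say which form of cyclohexane the six ring atoms roughly copy at the saddle point. The boat path ends in `[CH2:7]=[CH:1][C@@H:8](C)[C@H:5]([CH:2]=[O:6])c1cc(F)cc(F)c1`. The chair path ends in `[CH2:7]=[CH:1][C@H:8](C)[C@H:5]([CH:2]=[O:6])c1cc(F)cc(F)c1`. I read the two products side by side: they differ at the C8 centre and share the C5 centre.

What should one expect from these structures? The forecaster assumed that the methyl group and the aryl ring would decide the shape. The forecaster reasoned that in the chair both end groups would sit pseudoequatorial and stay apart. It reasoned that the staggered ring would avoid eclipsing of the forming and breaking bonds. The forecaster expected that the boat would bring the methyl group and the aryl ring into closer contact. It thought that the two double-bond fragments would sit eclipsed there, at a cost in energy. The forecaster expected that the chair path would have the lower barrier. The forecaster judged that a single methyl group and a single aryl group would give a moderate gap.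

Now the energies. Energies are given in electronic energy at ωB97M-V/def2-TZVP//B3LYP-D3(BJ)/def2-SVP in the gas phase and a barrier is counted from the reactant at its lowest located minimum, unless something else is named. The blind forecast that the chair path would have the lower barrier holds: the barrier in electronic energy above the reactant at its lowest located minimum at ωB97M-V/def2-TZVP//B3LYP-D3(BJ)/def2-SVP in the gas phase on the chair path, 30.6 kcal/mol, is lower than that on the boat path, 33.9 kcal/mol. On the size of the gap, the blind forecast of 4.0 kcal/mol for the gap by which the chair path would lie below the other, both barriers taken in electronic energy above the reactant at its lowest located minimum at ωB97M-V/def2-TZVP//B3LYP-D3(BJ)/def2-SVP in the gas phase, came out 0.7 kcal/mol too large, which counts as a hit.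

Next I walk each path to its saddle point. The bond orders are of Wiberg's kind, in the IAO basis, at B3LYP-D3(BJ)/def2-SVP. On the boat path the optimised structure has lengths of 2.52 Å for C5-C8 and 2.10 Å for O6-C7 at the boat transition state. The two forming and breaking bonds have made 46% of their change in bond order on average. At the boat transition state, C5-C8 is less advanced than O6-C7.

Now the chair path. Its optimised structure has lengths of 2.44 Å for C5-C8 and 2.03 Å for O6-C7 at the chair transition state. The two forming and breaking bonds have made 45% of their change in bond order on average. At the chair transition state, O6-C7 is further along than C5-C8. I place both saddle points along their paths: the transition state is central in both paths.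

Time to commit. The chair path is favoured over the boat path, of the paths computed, and the barrier in electronic energy above the reactant at its lowest located minimum at ωB97M-V/def2-TZVP//B3LYP-D3(BJ)/def2-SVP in the gas phase of the chair path lies 3.3 kcal/mol below that of the boat path.

Now I set the two transition states side by side. How much bond change has each made? The mean share of their change in bond order that the two forming and breaking bonds have made at the boat transition state, 46%, and that at the chair transition state, 45%, are about the same. How evenly do the two bonds share it? The synchronicity at the boat transition state, 0.53, is smaller than that at the chair transition state, 0.60. I turn to the breaking bond. O6-C7 at the chair transition state, 2.03 Å, is shorter than that bond at the boat transition state, 2.10 Å.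

Does the O6-C7 distance at the transition state go with the barrier?

In this pair the lower barrier in electronic energy above the reactant at its lowest located minimum at ωB97M-V/def2-TZVP//B3LYP-D3(BJ)/def2-SVP in the gas phase goes with the shorter O6-C7 distance at the transition state.

The forming bond is next: C5-C8 at the boat transition state, 2.52 Å, is longer than that bond at the chair transition state, 2.44 Å. What about the products? The reaction energy in electronic energy between the reactant and the product, each at its lowest located minimum at ωB97M-V/def2-TZVP//B3LYP-D3(BJ)/def2-SVP in the gas phase on the boat path, -13.1 kcal/mol, and that on the chair path, -12.7 kcal/mol, are about the same. One further pair of barriers remains. The barrier in electronic energy above the reactant at its lowest located minimum at B3LYP-D3(BJ)/def2-SVP in the gas phase on the boat path, 27.1 kcal/mol, is higher than that on the chair path, 24.6 kcal/mol.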